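Let us put the step on the board and take our time with it: `C=C[N:4]=[N+:6]=[N-:7].CC(=O)[C:3]#[CH:8]>>C=C[n:4]1[n:6][n:7][c:3](C(C)=O)[cH:8]1`.

The forecaster thought at once of the shapes of the two molecules. The forecaster pictured two linear units that would have to bend toward the ring before any bonding could pay. The forecaster judged that this bending would be the main cost of the climb.

The step drawn here, read from left to right, is a 1,3-dipolar cycloaddition of an azide to an alkyne. Partner A is `C=C[N:4]=[N+:6]=[N-:7]`, which bears N4, N6 and N7, and partner B is `[CH:8]#[C:3]C(C)=O`, which bears C3 and C8.

Let us read the drawing slowly, atom by atom. In partner A the vinyl group stands on N4, N6 is the middle of the chain, and N7 is its open end. In partner B the acetyl group stands on C3, and C8 carries a hydrogen. Two bonds form: N4-C8 forms, and N7-C3 forms. The product is a five-membered ring of three nitrogens and two carbons, with the vinyl group on one nitrogen and the acetyl group on one carbon.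

Now back to the forecaster at the board. The forecaster reasoned that the acetyl group on C3 would lower the empty orbital of the alkyne. Such an alkyne should react with an azide somewhat more readily than a plain alkyne. The barrier should then reflect two things, the cost of bending and the help of the acetyl group. The forecaster assumed that the lowest orbital of the alkyne would have its smaller coefficient at C3. The contact between N7 and C3 should then develop more slowly. N4-C8 was expected to be the more advanced and the shorter of the two. Both forming bonds should still be long at the saddle point. The forecaster reasoned that the reactants would be only partly bent at that point. The stabilisation of the ring was thought to be still absent there. The forecaster concluded that the transition state would stand midway along the path, neither early nor late.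

Now we turn to the calculation. The path runs in one stage. We begin with the contact between the vinyl-bearing nitrogen and the hydrogen-bearing carbon. The optimised saddle point has an N4-C8 distance of 2.10 Å at the transition state. The forecast of 2.15 Å for N4-C8 came out 0.05 Å too long, which counts as a hit. The other contact comes out with an N7-C3 distance of 2.27 Å. The forecast of 2.30 Å for N7-C3 came out 0.03 Å too long, which counts as a hit. For comparison, the finished ring has an N4-C8 distance of 1.36 Å at the product end of the path and an N7-C3 distance of 1.37 Å.

Lengths alone leave us wanting a second measure. Charges are IAO charges and bond orders are Wiberg bond orders in the IAO basis, at B3LYP-D3(BJ)/def2-SVP. At the saddle point the two new contacts carry an N4-C8 bond order of 0.31 at the transition state and an N7-C3 bond order of 0.25. The old framework stands beside them with an N4-N6 bond order of 1.42, an N6-N7 bond order of 2.16 and a C8-C3 bond order of 2.50. N4-C8 has covered 24% of the way to its product bond order, and N7-C3 has covered 20% of the way to its product bond order. N4-C8 and N7-C3 are about equally far along at the transition state. On average the two forming bonds stand at 22% of their change in bond order at the transition state. Where does that put the saddle point on the path? The blind forecast that the transition state would be central does not hold: the saddle point is early.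

What about charge? We set a charge of -0.26 e on N4 at the reactant end of the path beside a charge of -0.15 e on N4 at the transition state. We do the same at the other nitrogen, with a charge of -0.18 e on N7 at the reactant end of the path beside a charge of -0.13 e on N7 at the transition state. Between the molecules, partner A has given up 0.03 e of charge at the transition state, and partner B has taken up 0.03 e of charge at the transition state.

Now we come to energy. Here the level is ωB97X-D/def2-TZVP//B3LYP-D3(BJ)/def2-SVP in the gas phase, energies are told in electronic energy and a barrier is measured from the separated molecules, save where something else is named. Closing the ring comes with a reaction energy that comes to -77.2 kcal/mol in electronic energy between the separate, relaxed molecules of the two sides at ωB97X-D/def2-TZVP//B3LYP-D3(BJ)/def2-SVP in the gas phase. Next we write down the bill for the shapes at the saddle point. For partner A it is 16.7 kcal/mol of electronic energy to distort partner A into its transition-state shape at B3LYP-D3(BJ)/def2-SVP in the gas phase. For partner B it is 6.6 kcal/mol of electronic energy to distort partner B into its transition-state shape at B3LYP-D3(BJ)/def2-SVP in the gas phase. Against these the board gets an electronic interaction energy of -11.6 kcal/mol between the two distorted partners at the transition state at B3LYP-D3(BJ)/def2-SVP in the gas phase.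

What does a continuum around the molecules do? The barrier, counted from the separated molecules, moves by 0.3 kcal/mol on the way from the gas phase into the SMD (solvation model based on density) continuum model of acetonitrile, at B3LYP-D3(BJ)/def2-SVP, in electronic energy: the two values count as about the same. For the other solvent, the barrier, counted from the separated molecules, moves by 0.7 kcal/mol on the way from the gas phase into the SMD (solvation model based on density) continuum model of toluene, at B3LYP-D3(BJ)/def2-SVP, in electronic energy: the two values count as about the same.

Finally we write the climb itself across the methods: the barrier in electronic energy above the separated molecules in the gas phase, always with the saddle point and the minima on both sides as optimised at B3LYP-D3(BJ)/def2-SVP, comes to 11.6 kcal/mol at B3LYP-D3(BJ)/def2-SVP, 15.9 kcal/mol at B3LYP/6-31G(d), 11.2 kcal/mol at PBE0-D3(BJ)/def2-SVP, 17.6 kcal/mol at ωB97M-V/def2-TZVP and 19.4 kcal/mol at ωB97X-D/def2-TZVP. The blind forecast of 18.5 kcal/mol for the barrier in electronic energy above the separated molecules at ωB97X-D/def2-TZVP//B3LYP-D3(BJ)/def2-SVP in the gas phase came out 0.9 kcal/mol too low, which counts as a hit.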